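Reading off the drawing what sits at the reacting atoms: `C[N@@+:3](c1cccc(F)c1)([CH2:2][C:4]#[CH:1])[O-:5]>>C[N:3](c1cccc(F)c1)[O:5][CH:1]=[C:4]=[CH2:2]`. The step drawn here, read from left to right, is a [2,3] shift of propargylamine N-oxides to O-allenyl hydroxylamines.

In the reactant, N3 carries four different groups: a methyl group, a fluorophenyl group, the methylene carbon C2 and O5. As drawn, N3 is a stereocentre and has the formal plus charge. O5 is bonded to N3 alone and has the formal minus charge. The fluorine stands meta to the ring carbon bonded to N3. C2 has two hydrogens and links N3 to the alkyne carbon C4. C1 is the alkyne end and carries one hydrogen.

Now the bonds. C1-O5 forms at one end of the three-carbon chain, and C2-N3 breaks at the opposite end. C4-C2 rises to a double bond. C1-C4 is drawn triple in the reactant and double in the product.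

In the product, O5 links N3 to C1, and N3 has three neighbours. Both atoms are neutral as drawn. C1, C4 and C2 make up the allene, with C4 at its centre and C2 as a methylene end.

Each barrier stands above the reactant at its lowest located minimum; no structure was relaxed in a solvent model: each such model acts on the gas-phase geometries as they are; the level is B3LYP-D3(BJ)/def2-SVP throughout, and the kind of energy is electronic. The barrier of this step is 12.5 kcal/mol in the gas phase, 13.8 kcal/mol in a conductor-like polarizable continuum model of toluene, a shift of +1.3 kcal/mol with the change of medium. In the class as counted, 36 steps, a median shift of +1.6 kcal/mol is found, and a span of +1.1 kcal/mol to +2.5 kcal/mol for eight of ten; this step, itself counted, lies within that span. Turning to a further step of this class, the estimate of the barrier in the conductor-like model of toluene is the value in the gas phase plus 1.6 kcal/mol, in most cases within 0.9 kcal/mol (so far does the span reach from its median); the margin is as wide as the shift scatters in the class and says nothing of a model's accuracy; more than half of the median shift is margin here (0.9 kcal/mol of 1.6 kcal/mol): the direction carries to a further step, the size much less so. Carried out on this step, the rule gives 12.5 kcal/mol plus 1.6 kcal/mol, that is 14.1 kcal/mol; the calculation in the conductor-like model of toluene gives 13.8 kcal/mol, so that 0.3 kcal/mol lies between the two, inside the margin; the barrier in the gas phase, left as it is, lies 1.3 kcal/mol from the value computed in the conductor-like model of toluene.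

How often such an estimate holds was counted on some computed cases of the class; for further cases it may hold less often.

B3LYP-D3(BJ)/def2-SVP puts this step's gas-phase barrier too low: on the same geometries ωB97M-V/def2-TZVP gives 22.4 kcal/mol.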